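Let us put the reactant end of the path on the board, with every bond still as drawn: `C/[C:4](O)=[C:1](/C)C[O:5][CH:2]=O`. We have an enol here. C4 carries a hydroxyl group and a methyl group and is doubly bonded to C1. C1 carries its own methyl group and a methylene group, and that methylene is bound to O5. O5 in turn holds the formyl carbon C2, which makes the right-hand end a formate ester.

Now the product, `C[C@:4](O)([CH:2]=O)[C@@:1]1(C)C[O:5]1`. The formyl group sits on C4, and O5 is bound to C1, so that C1, the methylene carbon and O5 make a three-membered ring. Reading one drawing against the other gives us the list of changes. C4-C2 forms. C1-O5 forms. C2-O5 breaks. C4-C1 drops to a single bond. The four atoms C4, C1, O5 and C2 are all that takes part, and at the transition state the reacting atoms form a ring of four atoms.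

What do we want to learn as we walk along? Where on the path does the transition state lie? How high is it? And do the two new bonds close in one motion, or one after the other?

Two conventions go in the corner of the board. For the bonds, by bond order is meant the Wiberg bond order in the IAO basis, by charge the IAO charge. For the energies, the level is B3LYP-D3(BJ)/def2-SVP in the gas phase and the energies are given in electronic energy, unless something else is named; a barrier is counted from the minimum at the reactant end of the path.

We begin the walk at the start of the stretch and look at three things in the molecule: how close the formyl carbon stands to C4, how close O5 stands to C1, and what the ester linkage between C2 and O5 looks like. In the computed path, 1% into the stretch of the path in which the bonds change, the electronic energy at B3LYP-D3(BJ)/def2-SVP in the gas phase stands at 31.4 kcal/mol above the minimum at the reactant end of the path; C4-C2 is 2.33 Å long (bond order 0.06), C1-O5 is 2.25 Å long (0.02), C2-O5 is 1.38 Å long (0.99).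

Next we look for the top. As for its place, the transition state lies at 47% of the stretch of the path in which the bonds change. Judged another way, judged by how far the bond changes have come, the transition state is central. Which of the three bonds has come how far there? Of the two new bonds, at the transition state, C1-O5 is less advanced than C4-C2. For the height, the saddle point stands for a barrier in electronic energy above the minimum at the reactant end of the path at B3LYP-D3(BJ)/def2-SVP in the gas phase that comes to 63.8 kcal/mol. A single-point energy on the same geometries yields a barrier in electronic energy above the minimum at the reactant end of the path at ωB97M-V/def2-TZVP//B3LYP-D3(BJ)/def2-SVP in the gas phase that comes to 63.3 kcal/mol.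

Now we go over the top and on to the far end of the stretch, with the same three distances in view: the formyl carbon against C4, the ring oxygen against C1, and the old ester linkage. On the product side, 98% into the stretch of the path in which the bonds change, the electronic energy at B3LYP-D3(BJ)/def2-SVP in the gas phase stands at 33.6 kcal/mol above the minimum at the reactant end of the path; C4-C2 is 1.55 Å long (bond order 0.91), C1-O5 is 1.50 Å long (0.85), C2-O5 is 2.17 Å long (0.10).

That leaves the question of sequence for the two new bonds. Is there a separate stage for each of them? On the shape of the profile, the path has a single stage. Within it, each new bond has its own midpoint: C4-C2 reaches half of its change at 38% of the stretch of the path in which the bonds change, and C1-O5 reaches half of its change at 58% of that stretch. For the sequence itself, along the path C4-C2 changes before C1-O5.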